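`[H]/[N:2]=[CH:4]\[CH2:5][CH:1](O)[OH:3]`

Notes to self, fragmentation step. The ring of reacting atoms at the saddle point has six members: C1, O3, H3, N2, C4 and C5. Start from the structure, `[H]/[N:2]=[CH:4]\[CH2:5][CH:1](O)[OH:3]`. C1 carries two hydroxyl groups and is joined through the methylene carbon C5 to the imine carbon C4, which is double-bonded to N2. One hydroxyl oxygen, O3, holds H3.

Reading across to the products `[O:3]=[CH:1]O` and `[CH2:5]=[CH:4][NH2:2]`, the bookkeeping goes like this. N2-H3 forms. O3-H3 breaks. C1-C5 breaks, so the molecule falls into two fragments. C1-O3 rises to a double bond, which gives the acid fragment its carbonyl group. C5-C4 rises to a double bond. C4-N2 drops to a single bond. Six changes, one around each edge of that ring. The whole step in one line: `[H]/[N:2]=[CH:4]\[CH2:5][CH:1](O)[OH:3]>>O[CH:1]=[O:3].[NH2:2][CH:4]=[CH2:5]`.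

The saddle point and the minima on both sides were optimised at B3LYP-D3(BJ)/def2-SVP; every other level is a single point on those geometries. Convention for everything below: energies are given in electronic energy at B3LYP-D3(BJ)/def2-SVP in the gas phase, unless something else is named, and a barrier is counted from the minimum at the reactant end of the path.

Questions to keep in mind. How high is the barrier at the level of the geometries? How much does the number move when the dispersion term is left out? What happens on going to each of the two other levels?

Shifts come before absolute values. For the dispersion term, at B3LYP-D3(BJ)/def2-SVP, in electronic energy, the D3(BJ) dispersion term moves the barrier, counted from the minimum at the reactant end of the path, by 0.7 kcal/mol, which counts as about the same. Next level in line: in electronic energy in the gas phase, the change from B3LYP-D3(BJ)/def2-SVP to M06-2X/def2-TZVP//B3LYP-D3(BJ)/def2-SVP raises the barrier, counted from the minimum at the reactant end of the path, by 6.5 kcal/mol. Then the remaining one: in electronic energy in the gas phase, the change from B3LYP-D3(BJ)/def2-SVP to ωB97M-V/def2-TZVP//B3LYP-D3(BJ)/def2-SVP raises the barrier, counted from the minimum at the reactant end of the path, by 7.4 kcal/mol.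

Now the barriers themselves, in the same order of levels. According to the calculation, the barrier in electronic energy above the minimum at the reactant end of the path in the gas phase, always with the saddle point and the minima on both sides as optimised at B3LYP-D3(BJ)/def2-SVP, comes to 28.9 kcal/mol at B3LYP-D3(BJ)/def2-SVP, 29.6 kcal/mol at B3LYP/def2-SVP, 35.4 kcal/mol at M06-2X/def2-TZVP and 36.3 kcal/mol at ωB97M-V/def2-TZVP.

Reaction energies get their own paragraph, same order again. For the geometries' own level the calculation gives a reaction energy in electronic energy between the minima at the two ends of the path at B3LYP-D3(BJ)/def2-SVP in the gas phase that comes to -10.8 kcal/mol. With the dispersion term left out it gives a reaction energy in electronic energy between the minima at the two ends of the path at B3LYP/def2-SVP//B3LYP-D3(BJ)/def2-SVP in the gas phase that comes to -12.3 kcal/mol. The next single point gives a reaction energy in electronic energy between the minima at the two ends of the path at M06-2X/def2-TZVP//B3LYP-D3(BJ)/def2-SVP in the gas phase that comes to -5.5 kcal/mol. The remaining single point gives a reaction energy in electronic energy between the minima at the two ends of the path at ωB97M-V/def2-TZVP//B3LYP-D3(BJ)/def2-SVP in the gas phase that comes to -6.5 kcal/mol.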